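Start with what you can read off the drawing: `CC[C:6]#[N+:1][CH2-:4].C[C:2]#[C:7]c1cccc(C#N)c1>>CC[C:6]1=[N:1][CH2:4][C:2](C)=[C:7]1c1cccc(C#N)c1`. Look at the left-hand molecule. C6 carries an ethyl group, N1 stands between C6 and C4, and C4 is a methylene end. The formal positive charge is on N1 and the formal negative charge is on C4. Now look at the alkyne. C2 carries a methyl group, and C7 carries a benzene ring with a cyano group in the meta position. That cyano group is drawn unchanged on the right-hand side. Which bonds must form? C6-C7 forms and C4-C2 forms. The drawn product therefore has a ring of five atoms: C6, N1, C4, C2 and C7. In that ring, N1 is doubly bonded to C6, and C2 is doubly bonded to C7. As drawn, from left to right, this step is a 1,3-dipolar cycloaddition of a nitrile ylide to an alkyne.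

So how high is the barrier? Above what is it counted? Does the figure stay put when you change the level of theory, and what happens when a medium surrounds the molecules? Let us fix a convention before we quote anything. The setting, unless another is named: electronic energy, ωB97M-V/def2-TZVP//B3LYP-D3(BJ)/def2-SVP, the gas phase, with a barrier measured from the separated molecules. In this setting, the step has an 8.1 kcal/mol barrier above the separated molecules, in electronic energy at ωB97M-V/def2-TZVP//B3LYP-D3(BJ)/def2-SVP in the gas phase.

Now, where does your count begin? Two partners offer you two zeros: the separated molecules, or the complex that they form. The complex brings a 13.1 kcal/mol barrier above the complex of the two partners, in electronic energy at ωB97M-V/def2-TZVP//B3LYP-D3(BJ)/def2-SVP in the gas phase. How far apart do these two zeros lie at the level of the geometry itself? Counted from the complex of the two partners the barrier in electronic energy at B3LYP-D3(BJ)/def2-SVP in the gas phase is 6.5 kcal/mol higher than counted from the separated molecules. One caution: in a basis of this size each partner borrows the other's basis functions once the two are close, which lowers the complex and the transition state by a few kcal/mol against the separated molecules (basis-set superposition).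

What about the method? Keep the structures and change only the level. Level after level on the same structures (the saddle point and the minima on both sides, from B3LYP-D3(BJ)/def2-SVP), the barrier in electronic energy above the separated molecules in the gas phase reads 5.0 kcal/mol at B3LYP-D3(BJ)/def2-SVP, 6.4 kcal/mol at M06-2X/6-31G(d), 8.1 kcal/mol at ωB97X-D/6-311+G(d,p) and 8.1 kcal/mol at ωB97M-V/def2-TZVP. Now compare two of these with the level that produced the geometry. Set against B3LYP-D3(BJ)/def2-SVP, M06-2X/6-31G(d)//B3LYP-D3(BJ)/def2-SVP raises the barrier, counted from the separated molecules, by 1.4 kcal/mol; both barriers are in electronic energy in the gas phase. Set against B3LYP-D3(BJ)/def2-SVP, ωB97X-D/6-311+G(d,p)//B3LYP-D3(BJ)/def2-SVP raises the barrier, counted from the separated molecules, by 3.1 kcal/mol; both barriers are in electronic energy in the gas phase.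

And the surroundings? The calculation places a continuum around the molecules, in four variants. Going from the gas phase to a conductor-like polarizable continuum model of toluene at B3LYP-D3(BJ)/def2-SVP, in electronic energy, raises the barrier, counted from the separated molecules, by 1.1 kcal/mol, and going from the gas phase to the SMD (solvation model based on density) continuum model of toluene at B3LYP-D3(BJ)/def2-SVP, in electronic energy, raises the barrier, counted from the separated molecules, by 2.3 kcal/mol. Going from the gas phase to a conductor-like polarizable continuum model of acetonitrile at B3LYP-D3(BJ)/def2-SVP, in electronic energy, raises the barrier, counted from the separated molecules, by 1.9 kcal/mol, and going from the gas phase to the SMD (solvation model based on density) continuum model of acetonitrile at B3LYP-D3(BJ)/def2-SVP, in electronic energy, raises the barrier, counted from the separated molecules, by 2.7 kcal/mol.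

Where does the step lead you? The path shows a reaction energy of -83.6 kcal/mol between the minima at the two ends of the path, in electronic energy at B3LYP-D3(BJ)/def2-SVP in the gas phase. The step shows a reaction energy of -89.8 kcal/mol between the minima at the two ends of the path, in electronic energy at ωB97M-V/def2-TZVP//B3LYP-D3(BJ)/def2-SVP in the gas phase.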